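We start from the ring of five reacting atoms at the saddle point of `N#C[C:2]#[N+:8][O-:9].CC1(C)CC(C)(C)[C:4]1=[S:3]>>CC1(C)CC(C)(C)[C:4]12[O:9][N:8]=[C:2](C#N)[S:3]2`: C2, N8, O9, C4 and S3. The step drawn here, read from left to right, is a 1,3-dipolar cycloaddition of a nitrile oxide to a thiocarbonyl group.

On the left of the arrow stands `N#C[C:2]#[N+:8][O-:9]`, with the cyano group on C2, C2 bonded to N8 and N8 bonded to O9; N8 carries the formal positive charge and O9 the formal negative one. Beside it stands `CC1(C)CC(C)(C)[C:4]1=[S:3]`, a four-membered ring of carbon atoms with two methyl groups on each of the two ring carbons next to C4, and with S3 double-bonded to C4. Two bonds form, C2-S3 and O9-C4. S3-C4 drops to a single bond, and C2-N8, drawn triple on the left, is drawn double on the right. The product `CC1(C)CC(C)(C)[C:4]12[O:9][N:8]=[C:2](C#N)[S:3]2` keeps the four-membered ring, and C4 also belongs to a new ring that holds O9, N8, C2 and S3.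

The saddle point and the minima on both sides are optimised at B3LYP-D3(BJ)/def2-SVP, and each other level is a single point on those structures. How high is the barrier at each level? How far does the number differ from one level to the next? Unless something else is named, barriers are counted from the separated molecules and given in electronic energy, in the gas phase, at B3LYP-D3(BJ)/def2-SVP.

We begin by changing the basis set alone. Here, from B3LYP-D3(BJ)/def2-SVP to B3LYP-D3(BJ)/6-31G(d)//B3LYP-D3(BJ)/def2-SVP the barrier, counted from the separated molecules, moves by 0.8 kcal/mol: the two values count as about the same; both barriers are in electronic energy in the gas phase. A second name now enters the board, on the basis set we have just used. For this pair, from B3LYP-D3(BJ)/def2-SVP to M06-2X/6-31G(d)//B3LYP-D3(BJ)/def2-SVP the barrier, counted from the separated molecules, rises by 4.2 kcal/mol; both barriers are in electronic energy in the gas phase. We stay with that name and take the other basis set it carries on our list. Here, from B3LYP-D3(BJ)/def2-SVP to M06-2X/def2-TZVP//B3LYP-D3(BJ)/def2-SVP the barrier, counted from the separated molecules, rises by 6.8 kcal/mol; both barriers are in electronic energy in the gas phase. The last level brings a third name and a basis set of its own. For this one, from B3LYP-D3(BJ)/def2-SVP to ωB97X-D/6-311+G(d,p)//B3LYP-D3(BJ)/def2-SVP the barrier, counted from the separated molecules, rises by 5.5 kcal/mol; both barriers are in electronic energy in the gas phase.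

What are the barriers themselves, level by level? In the calculation, keeping the structures of the saddle point and of the minima on both sides as B3LYP-D3(BJ)/def2-SVP gave them, the barrier in electronic energy above the separated molecules in the gas phase is 5.5 kcal/mol at B3LYP-D3(BJ)/def2-SVP, 4.7 kcal/mol at B3LYP-D3(BJ)/6-31G(d), 9.7 kcal/mol at M06-2X/6-31G(d), 12.3 kcal/mol at M06-2X/def2-TZVP and 11.0 kcal/mol at ωB97X-D/6-311+G(d,p).

Now we turn to the far end of the path, the product with its two new bonds, and keep the same order of levels. The calculation arrives at a reaction energy that comes to -36.2 kcal/mol in electronic energy between the separate, relaxed molecules of the two sides at B3LYP-D3(BJ)/def2-SVP in the gas phase. Next on the board comes a reaction energy that comes to -38.5 kcal/mol in electronic energy between the separate, relaxed molecules of the two sides at B3LYP-D3(BJ)/6-31G(d)//B3LYP-D3(BJ)/def2-SVP in the gas phase. Beneath it we write a reaction energy that comes to -46.6 kcal/mol in electronic energy between the separate, relaxed molecules of the two sides at M06-2X/6-31G(d)//B3LYP-D3(BJ)/def2-SVP in the gas phase. Then stands a reaction energy that comes to -42.4 kcal/mol in electronic energy between the separate, relaxed molecules of the two sides at M06-2X/def2-TZVP//B3LYP-D3(BJ)/def2-SVP in the gas phase. The last line carries a reaction energy that comes to -39.6 kcal/mol in electronic energy between the separate, relaxed molecules of the two sides at ωB97X-D/6-311+G(d,p)//B3LYP-D3(BJ)/def2-SVP in the gas phase.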